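In the azimine `C/[N:1]=[N+:4](\C)[N-:7]C(=O)C(F)(F)F`, N1 and N4 each carry a methyl group and N7 carries a trifluoroacetyl group; the three nitrogen atoms form a chain with N4 in the middle and with N1 and N7 at its ends. N1-N4 is drawn as a double bond, N4 bears a formal positive charge and N7 a formal negative charge. In the diene `C=CC[CH:9]=[CH2:5]`, the reacting double bond joins C9 and C5: C5 is a methylene end, and C9 carries one hydrogen and an allyl group. The product is `C=CC[C@H:9]1[N:1](C)[N:4](C)[N:7](C(=O)C(F)(F)F)[CH2:5]1`. As drawn, from left to right, this step is a 1,3-dipolar cycloaddition of an azimine to an alkene.

The product molecule is a ring of five atoms, three of them nitrogen and two of them carbon. Two bonds are new on the product side. N1-C9 forms between the nitrogen end that bears a methyl group and the alkene carbon that bears the allyl group. N7-C5 forms between the nitrogen end that bears the trifluoroacetyl group and the methylene end. No pair of bonded atoms is parted in the drawing. N1-N4 drops to a single bond, and C9-C5 drops to a single bond. The formal charges on N4 and N7 are gone, and every atom of the product is drawn neutral. C5 stands in the ring as a methylene group between N7 and C9. C9 keeps its hydrogen and its allyl group and is drawn as a stereocentre with one defined configuration.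

The energies are electronic, in the gas phase; by reaction energy is meant the difference between the separate, relaxed molecules of the two sides; both levels are run on one set of geometries, from B3LYP-D3(BJ)/def2-SVP. This step's reaction energy is -43.7 kcal/mol at M06-2X/def2-TZVP and -45.7 kcal/mol at ωB97M-V/def2-TZVP, a shift of -2.0 kcal/mol. For this class (232 counted steps), the same change of level shifts the reaction energy by -2.1 kcal/mol in the median, by -2.6 kcal/mol to -1.2 kcal/mol in eight of ten; this step, one of those counted, lies inside that span. Given a further step of the class, take 2.1 kcal/mol off its reaction energy at M06-2X/def2-TZVP to estimate the one at ωB97M-V/def2-TZVP; the margin is 0.9 kcal/mol, as far as that span reaches from the median; it is the shift's spread that the margin measures: how near either level comes to the true value is another matter. This step by the rule: -43.7 kcal/mol less 2.1 kcal/mol comes to -45.8 kcal/mol; the calculation at ωB97M-V/def2-TZVP has -45.7 kcal/mol; the difference, 0.1 kcal/mol, is inside the margin.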